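Notes to self on this rearrangement, starting from what is drawn. The reactant is `C=[C:1](C/[C:3](N)=[CH:2]\N)[CH:9]=O`. C1 carries a terminal methylene group and the formyl carbon C9, and one methylene link joins it to C3. C3 bears an amino group and is double-bonded to C2, which bears an amino group of its own and one hydrogen. The product is `C=[C:1]1C[C:3]1(N)[CH:2](N)[CH:9]=O`. Here C1, the linking methylene carbon and C3 make a three-membered ring, the exocyclic methylene group still sits on C1, and the formyl group now hangs on C2.

Bookkeeping from the drawings: C3-C1 forms, C9-C2 forms, C1-C9 breaks, and C3-C2 drops to a single bond. The four reacting atoms C1, C3, C2 and C9 form a ring of four at the transition state.

What one would expect from the structures alone, as a forecaster saw it. The forecaster reasoned that the alkene with its two amino groups should be a strong nucleophile. It reasoned that C3 would attack C1 to close the small ring. The forecaster pictured C2 as the site that would then accept the formyl carbon, so that the acyl shift from C1 to C2 would come second. One saddle was expected, but with two recognizable stages along the path. On cost, the forecaster argued that breaking a carbon-carbon bond at C1, charge separation with no solvent around and the building of a small ring should all count against the step. It thought that the two amino groups would give some of that back. The forecaster judged that ring closure would be under way at the saddle with the acyl shift still to come, and it expected a central transition state.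

Conventions before any number: the level is B3LYP-D3(BJ)/def2-SVP in the gas phase and the energies are given in electronic energy, unless something else is named; a barrier is counted from the minimum at the reactant end of the path. Also, by bond order is meant the Wiberg bond order in the IAO basis.

Now along the path from the reactant end. The thing to look at near the start is which of the two new contacts has any bonding in it, and whether the old bond of the formyl carbon still stands. The calculation gives this stage as follows: 25% into the stretch of the path in which the bonds change, the electronic energy at B3LYP-D3(BJ)/def2-SVP in the gas phase stands at 33.1 kcal/mol above the minimum at the reactant end of the path; C3-C1 is 2.23 Å long (bond order 0.03), C9-C2 is 2.19 Å long (0.24), C1-C9 is 1.52 Å long (0.95).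

Where does the top of the path lie? In the calculation the transition state comes at 69% of the stretch of the path in which the bonds change. The molecule there is worth a look of its own, bond by bond: 69% into the stretch of the path in which the bonds change, the electronic energy at B3LYP-D3(BJ)/def2-SVP in the gas phase stands at 66.8 kcal/mol above the minimum at the reactant end of the path; C3-C1 is 1.92 Å long (bond order 0.36), C9-C2 is 1.58 Å long (0.87), C1-C9 is 1.96 Å long (0.48). For the climb the calculation gives a barrier of 66.8 kcal/mol in electronic energy above the minimum at the reactant end of the path at B3LYP-D3(BJ)/def2-SVP in the gas phase. A single point on the same geometry gives a barrier of 65.5 kcal/mol in electronic energy above the minimum at the reactant end of the path at ωB97M-V/def2-TZVP//B3LYP-D3(BJ)/def2-SVP in the gas phase. On the height: the blind forecast of 38.0 kcal/mol for the barrier in electronic energy above the minimum at the reactant end of the path at B3LYP-D3(BJ)/def2-SVP in the gas phase came out 28.8 kcal/mol too low. On the position of the saddle: the blind forecast that the transition state would be central does not hold: judged by how far the bond changes have come, the transition state is late.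

Which of the two new bonds comes in which order? The calculation places the halfway marks: C9-C2 is half changed at 39% of the stretch of the path in which the bonds change, and C3-C1 is half changed at 75% of that stretch. On the sequence: the blind forecast that C3-C1 would change before C9-C2 along the path does not hold: along the path C3-C1 lags behind C9-C2. For the bond that the formyl carbon gives up, along the path C1-C9 lags behind C9-C2.

On the shape of the path: the blind forecast that the path would run in two stages does not hold: the path runs in one stage.

What remains is the product end, where the ring bond and the formyl carbon's new bond are the things to check: 98% into the stretch of the path in which the bonds change, the electronic energy at B3LYP-D3(BJ)/def2-SVP in the gas phase stands at 44.8 kcal/mol above the minimum at the reactant end of the path; C3-C1 is 1.58 Å long (bond order 0.87), C9-C2 is 1.52 Å long (0.95), C1-C9 is 2.36 Å long (0.07).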